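In `[H]/N=[C:1](/C)[OH:4].C[CH2:3]CN>>[H]/N=[C:1](/C)[CH:3](C)CN.[OH2:4]`, C1 of `[H]/N=[C:1](/C)[OH:4]` carries a methyl group and a hydroxyl group and is double-bonded to an imine nitrogen with one hydrogen, while C3 of `C[CH2:3]CN` is the middle carbon of a three-carbon chain, flanked by a methyl group and an aminomethyl group. A carbon-carbon bond forms, a hydrogen-oxygen bond forms, a carbon-hydrogen bond breaks and a carbon-oxygen bond breaks: this pattern the step shares with the other members of its class, steps that start from two molecules, all from a public data set, all recomputed at one level. The sorting looks at the changing bonds and at which of them share an atom, at nothing beyond in the molecules; the members hold up to 10 non-hydrogen atoms. As drawn, C1 has three neighbours, one of them joined by a double bond, and C3 has four neighbours, all joined by single bonds. Neither molecule carries a formal charge. The amino nitrogen of the chain stands on the carbon next to C3, two bonds away from the reacting carbon. O4 is the oxygen of the hydroxyl group on C1 and bears one hydrogen of its own, and H3 is one of the two hydrogens on C3. The carbon-oxygen bond that breaks is C1-O4, and the carbon-hydrogen bond that breaks is C3-H3. At the saddle point, the reacting atoms C1, C3, H3 and O4 form a ring of four atoms. The new C3-C1 bond joins the two carbon skeletons in `[H]/N=[C:1](/C)[CH:3](C)CN`, where C3 bears one hydrogen and four different groups stand on it, counting that hydrogen. The new H3-O4 bond gives water, `O`. In this class two molecules meet at the saddle point; its barriers here are measured from the separated molecules, at B3LYP-D3(BJ)/def2-SVP, on that level's own geometries and harmonic frequencies, each gas ideal at 1 atm, 298.15 K. A free energy of activation holds more than the electronic barrier: the changes in zero-point energy and thermal enthalpy, and the entropy change times minus the temperature. The electronic barrier of this step, 81.4 kcal/mol, becomes 90.0 kcal/mol in free energy: the correction amounts to +8.6 kcal/mol. By itself the entropy term is +12.5 kcal/mol: two molecules that moved freely are one unit at the saddle point, and that motion is now vibration. 71 steps counted for the class: a median correction of +8.2 kcal/mol, four in five between +6.4 kcal/mol and +9.4 kcal/mol; this step's correction lies inside that range. With 8.2 kcal/mol added, the electronic barrier met the barrier in free energy within 1.8 kcal/mol in at least four of five counted steps; the same serves for a further step of the class. Here: 89.6 kcal/mol by the sum, 90.0 kcal/mol by the calculation: 0.4 kcal/mol apart, inside the margin.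

How often such an estimate holds was counted on some computed cases of the class; for further cases it may hold less often.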